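`COC(=O)C[N-:6]/[N+:1](C)=[N:3]/C.C[CH:9]=[CH2:2]`

The ring of reacting atoms at the saddle point holds five atoms, N6, N1, N3, C2 and C9, and its arrangement is exo, in the reaction `COC(=O)C[N-:6]/[N+:1](C)=[N:3]/C.C[CH:9]=[CH2:2]>>COC(=O)C[N:6]1[N:1](C)[N:3](C)[CH2:2][C@@H:9]1C`. As drawn, from left to right, this step is a 1,3-dipolar cycloaddition of an azimine to an alkene. In the azimine `C/[N:3]=[N+:1](\C)[N-:6]CC(=O)OC`, three nitrogens stand in a chain, with N6 and N3 at its ends. N6 carries the formal negative charge and a methylene group that links it to the methyl ester. N1, the middle atom, carries the formal positive charge and a methyl group, and a double bond joins it to N3, which carries a methyl group of its own. The alkene `[CH2:2]=[CH:9]C` is propene: C2 is its methylene end, and C9 carries a hydrogen and the methyl group. Two bonds form, N3-C2 and N6-C9. N3-N1 drops to a single bond, and C2-C9 drops to a single bond. The product `COC(=O)C[N:6]1[C@@H:9](C)[CH2:2][N:3](C)[N:1]1C` holds a new saturated ring of three nitrogens and two carbons and bears no formal charges; C9 is its drawn stereocentre. The two barriers are taken from the separated molecules; one level serves throughout, B3LYP-D3(BJ)/def2-SVP in the gas phase, for geometries and harmonic frequencies too; in this class two molecules meet at the saddle point. The energy that vibrations keep at absolute zero, the zero-point energy, differs between starting point and saddle point: that difference is added to the electronic barrier. This step has an electronic barrier of 19.5 kcal/mol; with zero-point energy it stands at 21.0 kcal/mol: a correction of +1.5 kcal/mol. The class is counted over 198 steps: their median correction is +1.6 kcal/mol, and four in five of them fall between +1.2 kcal/mol and +2.0 kcal/mol; the step told here lies inside that range. To estimate a further step of this class, add 1.6 kcal/mol to its electronic barrier and expect to be within 0.4 kcal/mol, as for at least four in five counted steps. Checked on this step itself: 21.1 kcal/mol from the rule, 21.0 kcal/mol from the calculation, a distance of 0.1 kcal/mol, inside the margin.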